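The forecaster could see the structures of this step, the two bonds that change, the level and the medium, and it saw no number from any calculation. The reaction as drawn is `n1c2c(ncn(CC(=O)[C@H]3[N:7](CCC[CH2:8][Br:6])CC[C@@H]3OCc3ccccc3)c2=O)ccc1>>n1(CC([C@H]2[N+:7]3(CC[C@@H]2OCc2ccccc2)[CH2:8]CCC3)=O)c(c2c(cccn2)nc1)=O.[Br-:6]`. The drawing shows a displacement of bromide by an amine of the same chain, which closes a ring. The reactant holds a saturated five-membered ring with one nitrogen atom. That nitrogen, N7, carries a chain of four carbons whose terminal carbon, C8, bears Br6. The ring carbon next to N7 bears a ketone side chain, and the following ring carbon bears a benzyloxy group. N7-C8 forms and C8-Br6 breaks. In the product two five-membered rings share one atom, which carries the positive charge, and bromide stands beside this cation.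

The forecaster reasoned that two neutral groups would have to separate into opposite charges in the gas phase. It concluded that the transition state should be strongly polar and fairly late. Bromide was expected to leave well before the charge is compensated. That would mean a long and substantially broken C8-Br6 bond. The forecaster expected N7-C8 to be fairly advanced too, though longer than a finished bond. On the height of the barrier, it thought that the short tether would help, since only a few rotors would freeze and no bimolecular penalty would apply. It reasoned that a five-membered closure could not reach a linear arrangement of N7, C8 and Br6, which would bring some bending penalty. It also thought that the nearby carbonyl group would slightly lower the nucleophilicity of N7. The forecaster expected nearby polarised hydrogens and the large polarisable molecule to cushion the departing bromide. It concluded that the barrier should stay well below that of simple charge separation in the gas phase.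

The geometries and energies are those of a neural network potential, OrbMol v2. Gas-phase free energy (low modes treated after Grimme, 298 K, 1 atm) is meant, counted from the minimum on the reactant side. Overall the step has a -8.9 kcal/mol reaction energy, between the path's two minima, where the products remain together as an ion pair. The transition state defines a 22.8 kcal/mol barrier. The blind forecast of 24.0 kcal/mol for the barrier lies 1.2 kcal/mol over the calculated value. The barrier rests on a single starting conformer.

Now the structure of the saddle point. Wiberg bond orders were taken from GFN2-xTB. The transition state carries an N7-C8 bond order of 0.30 in the transition structure, beside a C8-Br6 bond order of 0.59. By these bond orders, the transition state lies earlier than the forecaster expected. For the forming bond, the optimised saddle point has N7-C8 at 2.06 Å at the transition state, and the calculation places N7-C8 measuring 1.51 Å in the path's last minimum. The blind forecast of 2.03 Å for N7-C8 at the saddle is 0.03 Å shorter than the calculated value. The breaking bond appears in the reactant with C8-Br6 measuring 1.95 Å at the reactant end of the path, and the computed saddle point has C8-Br6 of length 2.43 Å in the transition state. The guess of 2.55 Å for C8-Br6 is 0.12 Å longer than the calculated value. The potential was built to copy ωB97M-V in def2-TZVPD.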